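Start with the drawing: `C[N:1]=[C:8]=NC(F)(F)F.[O:7]=[CH:2][OH:3]>>C[NH:1]/[C:8](=N/C(F)(F)F)[O:7][CH:2]=[O:3]`. On the left, C8 is the central carbon of the chain, with N1 on one side and a second nitrogen on the other. N1 carries a methyl group and the other nitrogen carries a trifluoromethyl group. In the acid, C2 carries one hydrogen, a double bond to O7 and a single bond to O3, and O3 holds H3. On the right, the former H3 is bonded to N1, O7 is bonded to C8, and the nitrogen with the trifluoromethyl group keeps its double bond to C8.

As drawn, from left to right, this step is an addition of a carboxylic acid to a carbodiimide over a ring of six, giving the O-acylisourea.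

Two bonds form, N1-H3 and C8-O7, and O3-H3 breaks. As drawn, N1-C8 drops to a single bond, O7-C2 drops to a single bond, and C2-O3 rises to a double bond, so the two oxygens of the acid swap roles.

Which number is "the barrier" of this one saddle point? How far does it move with the kind of energy, and how far with the level?

Unless the sentence names something else, read every energy as electronic energy at ωB97M-V/def2-TZVP on geometries from B3LYP-D3(BJ)/def2-SVP in the gas phase and every barrier as measured from the complex of the two partners. For this saddle point the calculation gives a 17.3 kcal/mol barrier above the complex of the two partners, in electronic energy at ωB97M-V/def2-TZVP//B3LYP-D3(BJ)/def2-SVP in the gas phase.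

Now the kinds of energy, one at a time. With the zero-point term in, the step has a 15.1 kcal/mol barrier above the complex of the two partners, in electronic energy with zero-point energy at ωB97M-V/def2-TZVP//B3LYP-D3(BJ)/def2-SVP in the gas phase. On the optimisation side, going from electronic energy to electronic energy with zero-point energy at B3LYP-D3(BJ)/def2-SVP in the gas phase lowers the barrier, counted from the complex of the two partners, by 2.2 kcal/mol.

Enthalpy comes next, and the step shows a 14.2 kcal/mol barrier above the complex of the two partners, in enthalpy at ωB97M-V/def2-TZVP//B3LYP-D3(BJ)/def2-SVP in the gas phase. Likewise, going from electronic energy to enthalpy at B3LYP-D3(BJ)/def2-SVP in the gas phase lowers the barrier, counted from the complex of the two partners, by 3.1 kcal/mol.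

Free energy is the next stop, where the step has a 17.0 kcal/mol barrier above the complex of the two partners, in free energy (harmonic, 1 atm) at ωB97M-V/def2-TZVP//B3LYP-D3(BJ)/def2-SVP in the gas phase. Going from electronic energy to free energy (harmonic, 1 atm) at B3LYP-D3(BJ)/def2-SVP in the gas phase moves the barrier, counted from the complex of the two partners, by 0.3 kcal/mol: the two values count as about the same.

Changing the treatment of the low modes, the step has a 16.4 kcal/mol barrier above the complex of the two partners, in free energy (low modes after Grimme, 1 atm) at ωB97M-V/def2-TZVP//B3LYP-D3(BJ)/def2-SVP in the gas phase. Going from electronic energy to free energy (low modes after Grimme, 1 atm) at B3LYP-D3(BJ)/def2-SVP in the gas phase moves the barrier, counted from the complex of the two partners, by 0.9 kcal/mol: the two values count as about the same.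

That leaves the standard state. The standard state fixes the reference concentration of each species, for dissolved species a molar one, at which a free energy is quoted. Switching to it, the step has a 17.0 kcal/mol barrier above the complex of the two partners, in free energy (harmonic, 1 M) at ωB97M-V/def2-TZVP//B3LYP-D3(BJ)/def2-SVP in the gas phase. With the low modes treated as before, the step shows a 16.4 kcal/mol barrier above the complex of the two partners, in free energy (low modes after Grimme, 1 M) at ωB97M-V/def2-TZVP//B3LYP-D3(BJ)/def2-SVP in the gas phase.

Now hold the geometries and change the level. The barrier in electronic energy above the complex of the two partners in the gas phase, always with the saddle point and the minima on both sides as optimised at B3LYP-D3(BJ)/def2-SVP, comes to 14.5 kcal/mol at B3LYP-D3(BJ)/def2-SVP, 17.9 kcal/mol at M06-2X/def2-TZVP, 18.5 kcal/mol at ωB97X-D/6-311+G(d,p) and 17.3 kcal/mol at ωB97M-V/def2-TZVP. Taking the shifts one by one, with B3LYP-D3(BJ)/def2-SVP as the reference, M06-2X/def2-TZVP//B3LYP-D3(BJ)/def2-SVP gives a barrier, counted from the complex of the two partners, that is 3.4 kcal/mol higher, in electronic energy in the gas phase. Likewise, with B3LYP-D3(BJ)/def2-SVP as the reference, ωB97X-D/6-311+G(d,p)//B3LYP-D3(BJ)/def2-SVP gives a barrier, counted from the complex of the two partners, that is 4.0 kcal/mol higher, in electronic energy in the gas phase.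

Where does the step lead? The path ends with a reaction energy that comes to -15.5 kcal/mol between the minima at the two ends of the path, in electronic energy at ωB97M-V/def2-TZVP//B3LYP-D3(BJ)/def2-SVP in the gas phase. The step shows a reaction energy that comes to -14.2 kcal/mol between the minima at the two ends of the path, in electronic energy at B3LYP-D3(BJ)/def2-SVP in the gas phase.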